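The question is which bonds change when these two molecules react, and how high the barrier of the step stands. In the reaction as drawn, `[CH:2]#[N+:9][CH2-:7].COC(OC)[C:1]#[C:5]C>>COC(OC)[C:1]1=[C:5](C)[CH2:7][N:9]=[CH:2]1`, the alkyne carbon C1 bears a carbon with two methoxy groups and one hydrogen, and the alkyne carbon C5 bears a methyl group. As drawn, from left to right, this step is a 1,3-dipolar cycloaddition of a nitrile ylide to an alkyne.

The ylide, `[CH:2]#[N+:9][CH2-:7]`, is an open chain of three heavy atoms. C2 bears one hydrogen and is triple-bonded to N9. N9 carries the formal positive charge, has no substituent of its own and stands between the two carbons. C7 is a methylene carbon with the formal negative charge. Hydrogen is therefore the only substituent on the two end carbons of the ylide.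

The alkyne, `COC(OC)[C:1]#[C:5]C`, has a different group on each of its two carbons, so its two ends can be told apart. In the reaction as drawn, C2 is joined to C1, the carbon with the dimethoxy-substituted group, and C7 is joined to C5, the carbon with the methyl group. Two bonds form, C2-C1 and C7-C5. C1-C5 drops to a double bond. The methoxy groups and the methyl group stay attached as they were.

The product, `COC(OC)[C:1]1=[C:5](C)[CH2:7][N:9]=[CH:2]1`, holds a new five-membered ring of C1, C5, C7, N9 and C2. In it, C1 keeps its dimethoxy-substituted group, C5 keeps its methyl group, C7 is a methylene carbon between C5 and N9, and C2 keeps its hydrogen and has a double bond to N9, which now carries no formal charge.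

Both barriers count from the separated molecules, at B3LYP-D3(BJ)/def2-SVP in the gas phase, with geometries and harmonic frequencies of that level; in this class two molecules meet at the saddle point. Added here is the change in zero-point energy, the energy that a molecule's vibrations keep even at absolute zero. In electronic energy 6.7 kcal/mol, with zero-point energy 7.8 kcal/mol: this reaction's correction comes to +1.1 kcal/mol. Over 31 counted reactions of the class: a median of +0.7 kcal/mol, +0.4 kcal/mol to +1.1 kcal/mol for four in five. Among these reactions a correction of +0.7 kcal/mol brought the electronic barrier to the one with zero-point energy, within a margin of 0.4 kcal/mol, in at least four cases in five. Here: 6.7 kcal/mol plus 0.7 kcal/mol makes 7.4 kcal/mol, against 7.8 kcal/mol computed: 0.4 kcal/mol apart, inside the margin.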